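`CC(C)(C)[C:6]1=[C:7](c2ccncc2)[C:1](=[O:5])[C:8](=[O:3])[O:9]1`

What becomes of the barrier of this step between two kinds of calculation, and what do I allow for on a next step of its kind?

Let us start with what the drawing gives: a tert-butyl group sits on C6 and a pyridine ring sits on C7 in `CC(C)(C)[C:6]1=[C:7](c2ccncc2)[C:1](=[O:5])[C:8](=[O:3])[O:9]1>>CC(C)(C)[C:6]([C:7](c1ccncc1)=[C:1]=[O:5])=[O:9].[C-:8]#[O+:3]`. As drawn, from left to right, this step is a loss of carbon monoxide from a furan-2,3-dione to an alpha-oxoketene.

Now take the reactant slowly, going round its ring. `CC(C)(C)[C:6]1=[C:7](c2ccncc2)[C:1](=[O:5])[C:8](=[O:3])[O:9]1` is a five-membered ring of four carbons and one oxygen. C6 is double-bonded to C7, and besides the tert-butyl group it carries the ring oxygen O9. C7 carries the pyridine ring, joined through the carbon opposite the pyridine nitrogen, and it is bonded to C1. C1 is a ketone carbon bearing O5. C8 is a carbonyl carbon bearing O3, directly bonded to C1, and its bond to O9 closes the ring. O9 and C8 therefore form the ester link of the ring. None of the five ring atoms bears a hydrogen.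

Two bonds break: O9-C8 and C8-C1. These are the two bonds that tie C8 to the ring, so the ring opens and C8 leaves with O3 as `[C-:8]#[O+:3]`, in which C8-O3 rises to a triple bond. The other product is the open chain `CC(C)(C)[C:6](=[O:9])[C:7](=[C:1]=[O:5])c1ccncc1`. In it, O9-C6 rises to a double bond, making C6 a ketone carbon that bears the tert-butyl group. C7-C6 drops to a single bond, and C1-C7 rises to a double bond. C1 now bears just O5 and C7, the ketene carbon of the chain, and C7 keeps the pyridine ring.

Geometries from B3LYP-D3(BJ)/def2-SVP; on them electronic energies in the gas phase, barriers from the reactant at its lowest located minimum. 34.8 kcal/mol at M06-2X/def2-TZVP, 33.7 kcal/mol at ωB97M-V/def2-TZVP: this step's barrier moves by -1.1 kcal/mol between the two. The class's own record, 219 steps computed alike: a median move of -1.0 kcal/mol, eight of ten from -1.5 kcal/mol to -0.4 kcal/mol: this step lies inside that span. A next step of this class computed alike: its barrier at M06-2X/def2-TZVP plus the class's median, give or take 0.6 kcal/mol, is what to expect at ωB97M-V/def2-TZVP: it held in eight of ten or more of these steps. Tried on this step: 33.8 kcal/mol expected, 33.7 kcal/mol found at ωB97M-V/def2-TZVP: off by 0.1 kcal/mol, inside the allowance.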